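I begin with what the forecaster had in front of it. It saw the structures and the bonds that change. It saw the level and the medium as names. It saw no number of the calculation.

I look at the same drawing now: `c1cc(-n2c(OC[C@@H]3[N:8](CCC3)Cc3ccccc3)cc(n2)C)ccc1.C([CH2:4][Br:9])=C>>C=C[CH2:4][N@+:8]1(Cc2ccccc2)CCC[C@@H]1COc1cc(C)nn1-c1ccccc1.[Br-:9]`

What happens here is a halide displacement at carbon by a tertiary amine.

The substrate holds a five-membered ring with one nitrogen. That nitrogen is N8, and it also bears a benzyl group. C4 is the methylene carbon of the allyl bromide, joined to Br9 and to the vinyl group. N8-C4 forms. C4-Br9 breaks. The left side is neutral on both partners, and the right side shows a cation at N8 and a bromide anion.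

Now the forecaster's reasoning. It reasoned that two neutral partners becoming a pair of ions should cost energy here. It expected the vinyl group beside C4 to help the transition state. The forecaster thought bromide a good leaving group and N8 a strong nucleophile. It judged that the benzyl group and the branched ring carbon beside N8 would raise the barrier somewhat. It expected weak contacts to the departing bromide to help the transition state, and it thought they would help the reactant side too. The forecaster expected the barrier to sit under that of simple ammonia-type nucleophiles. It expected C4-Br9 to be stretched from its usual length, with a product-like geometry in the leaving group. The forecaster reasoned that N8-C4 should be noticeably longer than a finished bond, a little more so because of the groups at nitrogen.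

I turn to the calculation. The source of both geometries and energies is the neural network potential OrbMol v2. Gas-phase electronic energy is meant, counted from the complex of both partners, unless noted.

The height comes next. This step carries a 27.5 kcal/mol barrier. The blind guess of 18.0 kcal/mol for the barrier turned out 9.5 kcal/mol too low. A single starting conformer underlies the barrier.

Now the shape. Around C4 I read an angle N8-C4-Br9 of 161° at the transition state.

I need two more measures. Wiberg bond orders and charges are those of GFN2-xTB. The calculation assigns a bond order of 0.37 for N8-C4 in the transition state and a bond order of 0.42 for C4-Br9.

Charge is next. The substrate has given up charge at the transition state, and the allyl bromide has taken up charge at the transition state.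

Now the breaking bond. I begin with C4-Br9 of length 1.96 Å at the start of the path. Against that stands C4-Br9 measuring 2.60 Å in the transition state. The guess of 2.50 Å for C4-Br9 ended up 0.10 Å too short.

The forming bond remains. I note an N8-C4 distance of 1.53 Å in the path's last minimum. Beside it stands N8-C4 measuring 1.97 Å at the transition state. The guess of 2.10 Å for N8-C4 was 0.13 Å too long. The potential imitates ωB97M-V/def2-TZVPD.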